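Which bonds are made and broken in the step `Fc1ccccc1C(c1ccccc1F)[S@@H+:1][SiH2-:7]>>Fc1ccccc1C(c1ccccc1F)[S:1][SiH3:7]`, and what stands at the reacting atoms on each side? Si7-H1 has to be made and S1-H1 has to be broken. As drawn, from left to right, this step is a shift of a hydrogen from sulfur to silicon in the Lewis adduct of a silylene with a single thiol molecule, the second half of the insertion into the S-H bond, computed in the gas phase. The molecule on the left, `Fc1ccccc1C([SH+:1][SiH2-:7])c1ccccc1F`, is a single species with two opposite formal charges, a plus on S1 and a minus on Si7, and it is neutral overall. Its carbon framework is a central carbon bearing two fluorophenyl rings, each with its fluorine on the ring carbon next to the point of attachment. S1 has three bonds as drawn, one lone pair, and H1 as its hydrogen. Si7 has three bonds as drawn, one lone pair, and two hydrogens of its own. The molecule on the right, `Fc1ccccc1C([S:1][SiH3:7])c1ccccc1F`, holds the same atoms and carries no formal charge. There S1 has two bonds, two lone pairs and no hydrogen. Si7 has four bonds, no lone pair and three hydrogens, the former H1 among them. The right-hand molecule is a sulfide whose sulfur bears a silyl group. The labelled drawing gives S1 a defined configuration on the left; on the right, with two bonds, S1 is no stereocentre. Both reaction energies are differences between the reactant and the product, each at its lowest located minimum, product side less reactant side; in this class one molecule becomes another; energies, geometries and harmonic frequencies alike come from B3LYP-D3(BJ)/def2-SVP, gas phase. This step has an electronic reaction energy of -42.7 kcal/mol; with zero-point energy it stands at -42.1 kcal/mol: a correction of +0.6 kcal/mol. Zero-point energy is what vibrations hold even at absolute zero, and the correction is its change from the reactant side to the product side; no molecule is gained or lost here, so the correction reflects stiffer or softer vibrations, not more or fewer of them. Across all classes, over 17,607 computed steps in which one molecule becomes another (none larger than 26 non-hydrogen atoms), the median of the corrections is 0.0 kcal/mol and four in five fall between -0.9 kcal/mol and +1.9 kcal/mol; for a step whose class is not counted, that gives the rule by the count of molecules: the electronic reaction energy as it stands, margin 1.9 kcal/mol. For the 141 steps counted in this class alone the correction has a median of +0.8 kcal/mol and spans +0.7 kcal/mol to +1.0 kcal/mol in four cases of five; this step lies under that range. With the class known, add 0.8 kcal/mol to a further step's electronic reaction energy to get the one with zero-point energy, with a margin of 0.2 kcal/mol, and at least four in five of the counted corrections lie that near the median; the margins told here describe the correction's spread, not the reaction energy's accuracy. This step by the count of molecules: -42.7 kcal/mol unchanged, against -42.1 kcal/mol from the calculation, a gap of 0.6 kcal/mol, inside the count's margin of 1.9 kcal/mol. The class's rule on this step: -42.7 kcal/mol plus 0.8 kcal/mol gives -41.9 kcal/mol, which lies 0.2 kcal/mol from the computed -42.1 kcal/mol, inside the class's margin of 0.2 kcal/mol; of the two the class's rule lands nearer; a step beyond the end of the class's range that lies nearer the median can still lie inside the class's margin, which is that range's longer side.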